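`CC(=O)/[CH:8]=[N+:5](/C)[O-:6].NC(=O)[CH:1]=[CH2:2]`

On or next to the reacting atoms, the structures show an acetyl group on C8 and a methyl group on N5 of the nitrone `CC(=O)/[CH:8]=[N+:5](/C)[O-:6]`, and a carbamoyl group on C1 of the alkene `NC(=O)[CH:1]=[CH2:2]`. C8 also bears one hydrogen and is joined to N5 by a double bond. N5 carries the formal positive charge, and O6, bonded to N5 alone, carries the formal negative charge. In the alkene, C1 bears one hydrogen and is doubly bonded to C2, a methylene end. The product is `CC(=O)[C@@H:8]1[N:5](C)[O:6][CH2:2][C@@H:1]1C(N)=O`. The step drawn here, read from left to right, is a 1,3-dipolar cycloaddition of a nitrone to an alkene. The product is a neutral ring of five atoms: three carbons, with a nitrogen and an oxygen as neighbours. Two bonds are new on the product side. C8-C1 forms, joining the acetyl-bearing carbon of the nitrone to the carbamoyl-bearing carbon of the alkene. O6-C2 forms, joining the oxygen to the methylene end. Two double bonds are gone: C8-N5 drops to a single bond, and C1-C2 drops to a single bond. The formal charges on N5 and O6 are absent from the product. There, C8 bears the acetyl group, one hydrogen, N5 and C1, while C1 bears the carbamoyl group, one hydrogen, C8 and C2. Both C8 and C1 are drawn as stereocentres. Reaction energies are differences between the separate, relaxed molecules of the two sides; one set of geometries, optimised at B3LYP-D3(BJ)/def2-SVP, serves both levels; all energies are electronic energies in the gas phase. The reaction energy of this step is -19.8 kcal/mol at B3LYP/def2-SVP, -29.0 kcal/mol at B3LYP-D3(BJ)/def2-SVP: a shift of -9.2 kcal/mol. Over 482 counted steps of this class, the same change of level shifts the reaction energy by -7.4 kcal/mol in the median, by -9.0 kcal/mol to -6.1 kcal/mol in eight of ten; this step is among those counted and lies under that span. Given a further step of the class, the estimate of the reaction energy at B3LYP-D3(BJ)/def2-SVP is the value at B3LYP/def2-SVP less 7.4 kcal/mol, usually to within 1.6 kcal/mol (how far the span above reaches from its median); what the margin covers is the shift's spread among the counted steps, not the error of either level. Applied to this step, the rule turns -19.8 kcal/mol into -27.2 kcal/mol (less 7.4 kcal/mol), against -29.0 kcal/mol at B3LYP-D3(BJ)/def2-SVP, 1.8 kcal/mol away, outside the margin.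

How often such an estimate holds was counted on some computed cases of the class; for further cases it may hold less often.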